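Seeing `CC[C:2]1=[CH:9][CH2:5][S:3](=O)(=O)[C@H:7]1C>>CC/[C:2]([CH:9]=[CH2:5])=[CH:7]/C.O=[S:3]=O`, the forecaster pictured one motion of the whole ring, with sulfur dioxide leaving. As drawn, from left to right, this step is a cheletropic loss of sulfur dioxide from a 3-sulfolene to a diene. The reactant is a five-membered ring. In it S3 bears two oxygens and links C5 to C7. C2 and C9 share the ring double bond, C5 is a methylene joined to C9, C7 bears a methyl group, and C2 bears an ethyl group. On the right of the arrow stand sulfur dioxide and an open chain of four carbons, C5, C9, C2 and C7, with the ethyl and methyl groups still in place. C5-S3 and C7-S3 break. C5-C9 and C2-C7 rise to double bonds, and C9-C2 drops to a single bond.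

The forecaster reasoned that both carbon-sulfur bonds would stretch in one motion while the ring's pi system reorganised into the conjugated diene. It thought that the release of a very stable small molecule and the gain of conjugation would pay for the step. It also argued that the gain in entropy should bring the free-energy barrier beneath the enthalpic one. The forecaster reasoned from these points to a figure for the barrier.

The two carbon-sulfur bonds were expected to differ. The forecaster reasoned that the methyl group on C7 would stabilise developing allylic radical character as C7-S3 lengthened. It thought that C7 would also end as the more substituted terminus of the diene. The forecaster assumed that C5 would get no such help as an unsubstituted methylene. It concluded that C7-S3 should stretch further than C5-S3. The forecaster reasoned that the two bonds would be neither barely stretched nor nearly broken. It also expected the diene to be only partially planarised at the saddle point, and it concluded that the transition state would be central.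

The height of the climb is the first thing to settle. What follows is free energy (low modes after Grimme, 1 atm) at PBE0-D3(BJ)/def2-SVP on geometries from B3LYP-D3(BJ)/def2-SVP in the gas phase wherever nothing else is named, with each barrier counted from the minimum at the reactant end of the path. The calculation gives a barrier in free energy (low modes after Grimme, 1 atm) above the minimum at the reactant end of the path at PBE0-D3(BJ)/def2-SVP//B3LYP-D3(BJ)/def2-SVP in the gas phase that comes to 28.7 kcal/mol. The blind forecast of 33.0 kcal/mol for the barrier in free energy (low modes after Grimme, 1 atm) above the minimum at the reactant end of the path at PBE0-D3(BJ)/def2-SVP//B3LYP-D3(BJ)/def2-SVP in the gas phase lies 4.3 kcal/mol over the calculated value. For the whole step the computed profile has a reaction energy in free energy (low modes after Grimme, 1 atm) between the minima at the two ends of the path at PBE0-D3(BJ)/def2-SVP//B3LYP-D3(BJ)/def2-SVP in the gas phase that comes to 10.0 kcal/mol. The path has a single stage.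

Next come the two carbon-sulfur distances, each followed from the ring onward. The methylene side shows a C5-S3 distance of 1.84 Å at the reactant end of the path and a C5-S3 distance of 2.46 Å at the transition state. The forecast of 2.30 Å for C5-S3 is 0.16 Å shorter than the calculated value. The methyl-bearing side has a C7-S3 distance of 1.85 Å at the reactant end of the path and a C7-S3 distance of 2.24 Å at the transition state. The forecast of 2.52 Å for C7-S3 is 0.28 Å longer than the calculated value. Side by side, C5-S3 at the transition state, 2.46 Å, is longer than C7-S3, 2.24 Å. The forecast that C7-S3 would stretch further than C5-S3 does not hold.

Distances alone leave open how the bonding has shifted, and the electron count of each bond is the next thing to read. By bond order is meant the Wiberg bond order in the IAO basis, by charge the IAO charge, at B3LYP-D3(BJ)/def2-SVP. The optimised saddle structure has a bond order of 0.28 for C5-S3 at the transition state and a bond order of 0.38 for C7-S3. Along the carbon chain the calculation finds a bond order of 1.44 for C5-C9, a bond order of 1.29 for C2-C7 and a bond order of 1.45 for C9-C2.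

What remains is the look of the saddle point, and that rests on how far the breaking bonds have travelled. C5-S3 has made 63% of its change in bond order, and C7-S3 has made 51% of its change in bond order. The two breaking bonds have made 57% of their change in bond order on average. The blind forecast that the transition state would be central holds: the saddle point is central. The def2-SVP basis is too small for the bonds of oxidised sulfur. For steps of this kind the more reliable ωB97M-V/def2-TZVP puts the barrier about 7 kcal/mol higher than PBE0-D3(BJ)/def2-SVP does.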